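How high is the barrier of the step `C[N+:6]([CH-:5][C:7](OC(F)(F)F)=[CH2:4])=[CH2:3]>>C[N:6]1[CH:5]=[C:7](OC(F)(F)F)[CH2:4][CH2:3]1`, and what number does it take in each kind of energy?

One bond has to be made, C3-C4, and no bond is drawn as breaking. As drawn, N6-C3 drops to a single bond, C7-C4 drops to a single bond, and C5-C7 rises to a double bond. The reactant carries a formal positive charge on N6 and a formal negative charge on C5, whereas the product has no formal charges. The methyl group on N6 and the trifluoromethoxy group on C7 stay where they are. The product contains a five-membered ring with one nitrogen atom.

As drawn, from left to right, this step is a 1,5-electrocyclisation of a C-vinyl azomethine ylide.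

How high does this step climb in bare electronic energy? Where does the barrier stand once vibrations enter, first as zero-point energy, then as enthalpy and free energy? What do the treatment of low modes and the standard state do to it? And where does the path end?

The answer needs a convention: what follows is electronic energy at ωB97M-V/def2-TZVP on geometries from B3LYP-D3(BJ)/def2-SVP in the gas phase wherever nothing else is named, with each barrier counted from the reactant at its lowest located minimum.

On that basis, the step has a barrier in electronic energy above the reactant at its lowest located minimum at ωB97M-V/def2-TZVP//B3LYP-D3(BJ)/def2-SVP in the gas phase that comes to 10.1 kcal/mol.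

Zero-point energy is the first addition, and with it the step has a barrier in electronic energy with zero-point energy above the reactant at its lowest located minimum at ωB97M-V/def2-TZVP//B3LYP-D3(BJ)/def2-SVP in the gas phase that comes to 10.0 kcal/mol. Going from electronic energy to electronic energy with zero-point energy at B3LYP-D3(BJ)/def2-SVP in the gas phase moves the barrier, counted from the reactant at its lowest located minimum, by 0.1 kcal/mol, which counts as about the same.

Enthalpy comes next, and the step has a barrier in enthalpy above the reactant at its lowest located minimum at ωB97M-V/def2-TZVP//B3LYP-D3(BJ)/def2-SVP in the gas phase that comes to 9.4 kcal/mol. Going from electronic energy to enthalpy at B3LYP-D3(BJ)/def2-SVP in the gas phase moves the barrier, counted from the reactant at its lowest located minimum, by 0.7 kcal/mol, which counts as about the same.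

Turning to free energy with every vibration harmonic, the step has a barrier in free energy (harmonic, 1 atm) above the reactant at its lowest located minimum at ωB97M-V/def2-TZVP//B3LYP-D3(BJ)/def2-SVP in the gas phase that comes to 10.9 kcal/mol. Going from electronic energy to free energy (harmonic, 1 atm) at B3LYP-D3(BJ)/def2-SVP in the gas phase moves the barrier, counted from the reactant at its lowest located minimum, by 0.8 kcal/mol, which counts as about the same.

The treatment of low modes after Grimme gives each vibration an entropy between that of a harmonic oscillator and that of a free rotor, closer to the rotor the softer the vibration, while zero-point energy and enthalpy stay harmonic. Under this treatment, the step has a barrier in free energy (low modes after Grimme, 1 atm) above the reactant at its lowest located minimum at ωB97M-V/def2-TZVP//B3LYP-D3(BJ)/def2-SVP in the gas phase that comes to 10.5 kcal/mol. Going from electronic energy to free energy (low modes after Grimme, 1 atm) at B3LYP-D3(BJ)/def2-SVP in the gas phase moves the barrier, counted from the reactant at its lowest located minimum, by 0.4 kcal/mol, which counts as about the same.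

The standard state remains to be changed. For harmonic vibrations, the step then has a barrier in free energy (harmonic, 1 M) above the reactant at its lowest located minimum at ωB97M-V/def2-TZVP//B3LYP-D3(BJ)/def2-SVP in the gas phase that comes to 10.9 kcal/mol. For low modes after Grimme, it has a barrier in free energy (low modes after Grimme, 1 M) above the reactant at its lowest located minimum at ωB97M-V/def2-TZVP//B3LYP-D3(BJ)/def2-SVP in the gas phase that comes to 10.5 kcal/mol.

The path ends at the ring drawn on the right.

The step has a reaction energy in electronic energy between the minima at the two ends of the path at ωB97M-V/def2-TZVP//B3LYP-D3(BJ)/def2-SVP in the gas phase that comes to -41.4 kcal/mol.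

It also has a reaction energy in electronic energy between the minima at the two ends of the path at B3LYP-D3(BJ)/def2-SVP in the gas phase that comes to -35.1 kcal/mol.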